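Start with the drawing: `Clc1ccccc1[N:7]=[N+:8]=[N-:4].CO/[CH:6]=[CH:5]/C>>CO[C@H:6]1[N:4]=[N:8][N:7](c2ccccc2Cl)[C@@H:5]1C`. On the left, N7 of the azide `[N-:4]=[N+:8]=[N:7]c1ccccc1Cl` carries a benzene ring, and a chlorine sits on the ring carbon next to the one holding N7. N8 stands between N7 and N4, and N4 carries no group at all. In the alkene `C/[CH:5]=[CH:6]/OC`, C6 bears a methoxy group and C5 bears a methyl group. Two bonds form, N7-C5 and N4-C6. The product `CO[C@H:6]1[N:4]=[N:8][N:7](c2ccccc2Cl)[C@@H:5]1C` has a five-membered ring, with the methoxy group still on C6, the methyl group still on C5 and the chlorinated benzene ring still on N7. C5-C6 drops to a single bond, and so does N7-N8. The step drawn here, read from left to right, is a 1,3-dipolar cycloaddition of an azide to an alkene.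

How high is the climb to the saddle point of this step? And how many different numbers can a chemist planning this reaction quote as its barrier? The level is ωB97M-V/def2-TZVP//B3LYP-D3(BJ)/def2-SVP in the gas phase, the energies are given in electronic energy and a barrier is counted from the separated molecules, unless something else is named. On that footing, the step has a barrier that comes to 20.4 kcal/mol in electronic energy above the separated molecules at ωB97M-V/def2-TZVP//B3LYP-D3(BJ)/def2-SVP in the gas phase.

Now go through the kinds of energy for the same saddle point. Zero-point energy is the vibrational energy that a molecule keeps even at absolute zero. With that term included, the calculation has a barrier that comes to 20.9 kcal/mol in electronic energy with zero-point energy above the separated molecules at ωB97M-V/def2-TZVP//B3LYP-D3(BJ)/def2-SVP in the gas phase. Enthalpy is the next kind, and for it the step shows a barrier that comes to 20.6 kcal/mol in enthalpy above the separated molecules at ωB97M-V/def2-TZVP//B3LYP-D3(BJ)/def2-SVP in the gas phase. What does free energy make of the same structures? The harmonic treatment yields a barrier that comes to 34.0 kcal/mol in free energy (harmonic, 1 atm) above the separated molecules at ωB97M-V/def2-TZVP//B3LYP-D3(BJ)/def2-SVP in the gas phase. Handling the low modes after Grimme yields a barrier that comes to 34.7 kcal/mol in free energy (low modes after Grimme, 1 atm) above the separated molecules at ωB97M-V/def2-TZVP//B3LYP-D3(BJ)/def2-SVP in the gas phase. The other standard state then applies to each treatment in turn, beginning with a barrier that comes to 32.1 kcal/mol in free energy (harmonic, 1 M) above the separated molecules at ωB97M-V/def2-TZVP//B3LYP-D3(BJ)/def2-SVP in the gas phase. For the Grimme treatment, the calculation reports a barrier that comes to 32.8 kcal/mol in free energy (low modes after Grimme, 1 M) above the separated molecules at ωB97M-V/def2-TZVP//B3LYP-D3(BJ)/def2-SVP in the gas phase.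

What happens when the geometries stay put and only the method of the energy calculation is swapped? The barrier in electronic energy above the separated molecules in the gas phase, always with the saddle point and the minima on both sides as optimised at B3LYP-D3(BJ)/def2-SVP, comes to 14.6 kcal/mol at B3LYP-D3(BJ)/def2-SVP, 21.0 kcal/mol at B3LYP/6-31G(d), 17.7 kcal/mol at B3LYP-D3(BJ)/def2-TZVP, 22.7 kcal/mol at ωB97X-D/def2-TZVP and 20.4 kcal/mol at ωB97M-V/def2-TZVP. Set against the level of the geometries, the three shifts read one at a time. To begin, in electronic energy in the gas phase, the change from B3LYP-D3(BJ)/def2-SVP to B3LYP/6-31G(d)//B3LYP-D3(BJ)/def2-SVP raises the barrier, counted from the separated molecules, by 6.4 kcal/mol. Then, in electronic energy in the gas phase, the change from B3LYP-D3(BJ)/def2-SVP to B3LYP-D3(BJ)/def2-TZVP//B3LYP-D3(BJ)/def2-SVP raises the barrier, counted from the separated molecules, by 3.1 kcal/mol. Finally, in electronic energy in the gas phase, the change from B3LYP-D3(BJ)/def2-SVP to ωB97X-D/def2-TZVP//B3LYP-D3(BJ)/def2-SVP raises the barrier, counted from the separated molecules, by 8.1 kcal/mol.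

Where does the step lead once the ring has closed? The path shows a reaction energy of -17.6 kcal/mol in electronic energy between the minima at the two ends of the path at B3LYP-D3(BJ)/def2-SVP in the gas phase. It also shows a reaction energy of -24.8 kcal/mol in electronic energy between the minima at the two ends of the path at ωB97M-V/def2-TZVP//B3LYP-D3(BJ)/def2-SVP in the gas phase.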